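Which bonds have to be made and broken in `CO[C@@H:7]1[C:3](=O)[CH:6]=[C:5]1c1ccccc1F>>CO/[CH:7]=[C:5](/c1ccccc1F)[CH:6]=[C:3]=O`?

The step drawn here, read from left to right, is an electrocyclic ring opening of a cyclobutenone to a vinylketene.

The bond that has to be broken is C3-C7, and no new bond joins two atoms that stand apart in the reactant. Between atoms already joined, C3-C6 rises to a double bond, C5-C7 rises to a double bond, and C6-C5 drops to a single bond.

The reactant holds a ring of four carbon atoms, one of them a carbonyl carbon and two of them joined by a double bond. C7 carries a methoxy group and a hydrogen, and it is a stereocentre as drawn. C3 carries the carbonyl oxygen, C6 a hydrogen, and C5 a phenyl ring with fluorine on the carbon next to the point of attachment.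

The product is an open chain running C7, C5, C6, C3 and ending in the oxygen. C3 now has double bonds to C6 and to oxygen and carries no further group. C7 is a doubly bonded carbon here, and as drawn its methoxy group stands trans to the phenyl ring across C5-C7.

By reaction energy is meant the difference between the reactant and the product, each at its lowest located minimum; the energies are electronic, in the gas phase; one set of geometries, optimised at B3LYP-D3(BJ)/def2-SVP, serves both levels.

For this step the calculation gives a reaction energy of -1.8 kcal/mol at M06-2X/def2-TZVP and of 0.3 kcal/mol at ωB97M-V/def2-TZVP; the shift is +2.1 kcal/mol; the two levels give the reaction energy opposite signs.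

Among the 919 steps counted for this class, the shift has a median of +2.5 kcal/mol, eight of ten from +2.0 kcal/mol to +3.1 kcal/mol; this step is among those counted and lies inside that span.

For a further step in this class, add 2.5 kcal/mol to its reaction energy at M06-2X/def2-TZVP to estimate the one at ωB97M-V/def2-TZVP, with a margin of 0.6 kcal/mol, that span's farthest reach from its median; the margin is on the shift between the two levels alone, not on how accurate either level is.

Worked on this step, -1.8 kcal/mol plus 2.5 kcal/mol makes 0.7 kcal/mol, against 0.3 kcal/mol at ωB97M-V/def2-TZVP; the two values lie 0.4 kcal/mol apart, inside the margin.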